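How can one saddle point have several barriers, and which number do I quote for this loss of sulfur dioxide?

Start with the drawing, before any energy: `COc1cccc([C@@:4]2(C)[CH:1]=[CH:6][CH2:2][S:3]2(=O)=O)c1>>COc1cccc(/[C:4](C)=[CH:1]/[CH:6]=[CH2:2])c1.O=[S:3]=O`. C4 carries a methyl group and a phenyl ring with a methoxy group in the meta position, and it is bonded to S3. C2 is a methylene end, also bonded to S3. S3 bears two oxygens. C1 and C6 link C4 to C2 and share a double bond. The reactant holds a five-membered ring. The step drawn here, read from left to right, is a cheletropic loss of sulfur dioxide from a 3-sulfolene to a diene. C4-S3 breaks, and C2-S3 breaks in the same step. C4-C1 rises to a double bond, C6-C2 rises to a double bond, and C1-C6 drops to a single bond.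

The structures tell you that much, and they leave three questions open. How high is the saddle point between the two ends? What happens to that height when the kind of energy changes? From which minimum is the height counted?

Let us fix the terms. Unless something else is named, an energy here is an electronic energy at ωB97M-V/def2-TZVP on geometries from B3LYP-D3(BJ)/def2-SVP in the gas phase, and a barrier is counted from the reactant at its lowest located minimum. Begin with the bare electronic energy, where the saddle point stands at a barrier in electronic energy above the reactant at its lowest located minimum at ωB97M-V/def2-TZVP//B3LYP-D3(BJ)/def2-SVP in the gas phase that comes to 33.7 kcal/mol. Add the zero-point energy, and the calculation arrives at a barrier in electronic energy with zero-point energy above the reactant at its lowest located minimum at ωB97M-V/def2-TZVP//B3LYP-D3(BJ)/def2-SVP in the gas phase that comes to 31.6 kcal/mol. The same correction can also be read on the level used for the geometries. Going from electronic energy to electronic energy with zero-point energy at B3LYP-D3(BJ)/def2-SVP in the gas phase lowers the barrier, counted from the reactant at its lowest located minimum, by 2.1 kcal/mol. Thermal terms come next, and the enthalpy gives a barrier in enthalpy above the reactant at its lowest located minimum at ωB97M-V/def2-TZVP//B3LYP-D3(BJ)/def2-SVP in the gas phase that comes to 32.2 kcal/mol.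

The activation quantity that enters a rate expression is the reversible work, at fixed temperature and pressure, of bringing the molecules up to the saddle point. Take the harmonic treatment of the vibrations, and the step has a barrier in free energy (harmonic, 1 atm) above the reactant at its lowest located minimum at ωB97M-V/def2-TZVP//B3LYP-D3(BJ)/def2-SVP in the gas phase that comes to 30.4 kcal/mol. Read again as a shift, going from electronic energy to free energy (harmonic, 1 atm) at B3LYP-D3(BJ)/def2-SVP in the gas phase lowers the barrier, counted from the reactant at its lowest located minimum, by 3.3 kcal/mol. Now treat the low modes after Grimme, and the figure becomes a barrier in free energy (low modes after Grimme, 1 atm) above the reactant at its lowest located minimum at ωB97M-V/def2-TZVP//B3LYP-D3(BJ)/def2-SVP in the gas phase that comes to 30.7 kcal/mol. The standard state is the next thing to change. The harmonic treatment then gives a barrier in free energy (harmonic, 1 M) above the reactant at its lowest located minimum at ωB97M-V/def2-TZVP//B3LYP-D3(BJ)/def2-SVP in the gas phase that comes to 30.4 kcal/mol. With the low modes after Grimme, the calculation has a barrier in free energy (low modes after Grimme, 1 M) above the reactant at its lowest located minimum at ωB97M-V/def2-TZVP//B3LYP-D3(BJ)/def2-SVP in the gas phase that comes to 30.7 kcal/mol.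

Now the starting point. One molecule stands on the left of the arrow, so the count begins from that molecule alone. Every figure so far starts at the reactant in its lowest minimum. The minimum at the reactant end of the path is a starting point of its own, and from there the saddle point stands at a barrier in electronic energy above the minimum at the reactant end of the path at ωB97M-V/def2-TZVP//B3LYP-D3(BJ)/def2-SVP in the gas phase that comes to 33.3 kcal/mol.

Where does the step lead? It leads to the diene and sulfur dioxide. The step shows a reaction energy of 9.1 kcal/mol in electronic energy between the minima at the two ends of the path at ωB97M-V/def2-TZVP//B3LYP-D3(BJ)/def2-SVP in the gas phase. The path shows a reaction energy of -3.7 kcal/mol in electronic energy between the minima at the two ends of the path at B3LYP-D3(BJ)/def2-SVP in the gas phase.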